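All right. I begin with what the four paths share. Each one starts from the same ether skeleton, `C1CC1[C@@H:5]([O:8][CH:7]=[CH2:1])[CH:2]=[CH2:6]`, and the boat paths carry the stereocentre C5 drawn the other way, `C1CC1[C@H:5]([O:8][CH:7]=[CH2:1])[CH:2]=[CH2:6]`. These drawings are mirror images, and either enantiomer can take any of the paths. C5 holds O8, the cyclopropane ring and a vinyl group made of C2 and C6. O8 holds a second vinyl group, made of C7 and C1. I trace the change along that chain of six atoms: `C1CC1[C@@H:5]([O:8][CH:7]=[CH2:1])[CH:2]=[CH2:6]>>C1CC1/[CH:5]=[CH:2]\[CH2:6][CH2:1][CH:7]=[O:8]`.

Now I list the bonds. C1-C6 forms. O8-C5 breaks. C7-O8 rises to a double bond, and C5-C2 rises to a double bond. C1-C7 drops to a single bond, and C2-C6 drops to a single bond. The three-membered ring stays as drawn. The product is an aldehyde on one side of a chain and carries an alkene further along.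

All four paths make and break the same bonds, so the bond list gives me no fork. The names give me one. The reacting atoms form a ring of six atoms at the transition state, and that ring is a chair or a boat. The alkene is Z in `O=CCC/C=C\C1CC1` and E in `O=CCC/C=C/C1CC1`. That makes four paths: chair Z-alkene, boat Z-alkene, chair E-alkene, boat E-alkene.

I put my questions down now. Which alkene goes with which barrier? What separates chair from boat? Which of the two changing sigma bonds has come further at each transition state?

I need terms for bond changes, and I fix them here: the bond orders are of Wiberg's kind, in the IAO basis and the charges are IAO charges, at B3LYP-D3(BJ)/def2-SVP. I take the chair Z-alkene path to begin. In the optimised structure, C1-C6 has made 28% of its change in bond order at the transition state of the chair Z-alkene path, and O8-C5 has made 58% of its change in bond order. I move to the boat Z-alkene path. Here C1-C6 has made 26% of its change in bond order at the transition state of the boat Z-alkene path, and O8-C5 has made 63% of its change in bond order. The E-alkene pair comes next. For the chair, C1-C6 has made 26% of its change in bond order at the transition state of the chair E-alkene path, and O8-C5 has made 57% of its change in bond order. For the boat, C1-C6 has made 25% of its change in bond order at the transition state of the boat E-alkene path, and O8-C5 has made 63% of its change in bond order.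

Energies now. The level is ωB97M-V/def2-TZVP//B3LYP-D3(BJ)/def2-SVP in the gas phase and the energies are given in electronic energy, unless something else is named; a barrier is counted from the reactant at its lowest located minimum. I want the end points of each path in hand. The calculation has a reaction energy on the chair Z-alkene path of -16.8 kcal/mol in electronic energy between the separate, relaxed molecules of the two sides at ωB97M-V/def2-TZVP//B3LYP-D3(BJ)/def2-SVP in the gas phase. Next comes a reaction energy on the boat Z-alkene path of -16.8 kcal/mol in electronic energy between the separate, relaxed molecules of the two sides at ωB97M-V/def2-TZVP//B3LYP-D3(BJ)/def2-SVP in the gas phase. Then I note a reaction energy on the chair E-alkene path of -17.6 kcal/mol in electronic energy between the separate, relaxed molecules of the two sides at ωB97M-V/def2-TZVP//B3LYP-D3(BJ)/def2-SVP in the gas phase. The last of the four is a reaction energy on the boat E-alkene path of -18.0 kcal/mol in electronic energy between the separate, relaxed molecules of the two sides at ωB97M-V/def2-TZVP//B3LYP-D3(BJ)/def2-SVP in the gas phase. Both E-alkene paths give the same aldehyde, so the gap between their reaction energies can only come from the conformers computed.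

How high is each barrier from the common zero? In rising order of the barrier in electronic energy above the reactant at its lowest located minimum at ωB97M-V/def2-TZVP//B3LYP-D3(BJ)/def2-SVP in the gas phase: the chair E-alkene path, 30.2 kcal/mol; the chair Z-alkene path, 32.1 kcal/mol; the boat E-alkene path, 34.6 kcal/mol; the boat Z-alkene path, 36.2 kcal/mol. The series shows a range of 6.0 kcal/mol between the lowest and the highest value of the barrier in electronic energy above the reactant at its lowest located minimum at ωB97M-V/def2-TZVP//B3LYP-D3(BJ)/def2-SVP in the gas phase in the series.

I set the two chairs side by side. The barrier in electronic energy above the reactant at its lowest located minimum at ωB97M-V/def2-TZVP//B3LYP-D3(BJ)/def2-SVP in the gas phase of the chair Z-alkene path lies 1.9 kcal/mol above that of the chair E-alkene path. The chair E-alkene path is favoured over the chair Z-alkene path, of the paths computed. Now I hold the E-alkene fixed and change the ring shape. The barrier in electronic energy above the reactant at its lowest located minimum at ωB97M-V/def2-TZVP//B3LYP-D3(BJ)/def2-SVP in the gas phase of the boat E-alkene path lies 4.4 kcal/mol above that of the chair E-alkene path. I also compare the corner pair. The barrier in electronic energy above the reactant at its lowest located minimum at ωB97M-V/def2-TZVP//B3LYP-D3(BJ)/def2-SVP in the gas phase of the boat Z-alkene path lies 6.0 kcal/mol above that of the chair E-alkene path.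

What about the transition states themselves? I ask where each one stands on its path. Computed, the transition state is central in all four paths. Which bond has come further? At the transition state of the chair Z-alkene path, O8-C5 is further along than C1-C6. At the transition state of the boat Z-alkene path, O8-C5 is further along than C1-C6. O8-C5 is further along than C1-C6 at the transition state of the chair E-alkene path. O8-C5 is further along than C1-C6 at the transition state of the boat E-alkene path.

One more question: how do the charges at the forming end compare between the shapes? I go to C1. The chair paths show a charge of -0.33 e on C1 at the transition state of the chair E-alkene path and a charge of -0.33 e on C1 at the transition state of the chair Z-alkene path. The boat paths show a charge of -0.35 e on C1 at the transition state of the boat E-alkene path and a charge of -0.35 e on C1 at the transition state of the boat Z-alkene path.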